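Start with what sits on the reacting atoms in this reaction: `C/[N:4]=[CH:9]\N[CH:3](C)[CH:2](C)[NH2:8]>>C[NH:4][CH:9]1N[CH:3]1C.[H]/[N:8]=[CH:2]\C`. A class means here the same pattern of bonds that form, break or change their order, between the same elements; its members are steps of two public data sets, computed anew.

You have one open-chain molecule on the left, so read it along the chain with me. What sits at N4? A methyl group, and a double bond to C9. And at C9? One hydrogen, plus a single bond to a nitrogen that carries no label and has one hydrogen of its own; C9 is the central carbon of an amidine unit. That unlabelled nitrogen is bonded to C3, which bears a methyl group and one hydrogen. C3 is bonded to C2, and C2 bears a methyl group, one hydrogen and the amino group N8. H8 is one of the two hydrogens on N8.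

Now, what has to change? You see one molecule on the left and two on the right, so a bond of the chain must break, and that bond is C3-C2: C3-C2 breaks. On the other side of C3, C3-C9 forms. Where does H8 end up? On N4: N8-H8 breaks, and N4-H8 forms. C2-N8 rises to a double bond, and C9-N4 drops to a single bond. At the saddle point the reacting atoms C3, C9, N4, H8, N8 and C2 form a ring of six atoms.

And what is new on the right? One product holds a three-membered ring of C3, C9 and the unlabelled nitrogen, an aziridine, and on that ring C9 bears N4 as a methylamino group. The other product is an imine, with N8 doubly bonded to C2.

The geometries come from B3LYP-D3(BJ)/def2-SVP; the barriers, electronic energies in the gas phase, count from the minimum at the reactant end of the path. At M06-2X/def2-TZVP this step's barrier is 84.9 kcal/mol, at ωB97M-V/def2-TZVP 86.9 kcal/mol: a move by +2.0 kcal/mol. Among the 42 steps of its class computed alike the median move is +0.7 kcal/mol; between -0.6 kcal/mol and +1.6 kcal/mol lie eight of ten: this step lies over the upper end of that span. For a next step of this class computed alike: add the class's median to the barrier at M06-2X/def2-TZVP and allow for 1.3 kcal/mol: in eight of ten or more of these steps the sum lay that near the barrier at ωB97M-V/def2-TZVP. On this step itself 84.9 kcal/mol with the median added gives 85.6 kcal/mol, 1.3 kcal/mol from the 86.9 kcal/mol at ωB97M-V/def2-TZVP: within that allowance; the allowance is the longer of the span's two sides, so a step beyond the span's nearer end can still lie within the allowance; without the median added the miss is 2.0 kcal/mol; this step is itself among the 42 steps counted.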